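`C/[N:2]=[N+:6](\C)[N-:1]C(=O)C(F)(F)F.C1CC1[CH:3]=[CH2:7]>>C[N:2]1[N:6](C)[N:1](C(=O)C(F)(F)F)[C@H:3](C2CC2)[CH2:7]1`

`C/[N:2]=[N+:6](\C)[N-:1]C(=O)C(F)(F)F.COC[CH:3]=[CH2:7]>>COC[C@H:3]1[N:1](C(=O)C(F)(F)F)[N:6](C)[N:2](C)[CH2:7]1`

The pair shown is made of two reactions of a single class: from left to right as drawn, a 1,3-dipolar cycloaddition of an azimine to an alkene each time.

Same azimine on the left-hand side of both reactions: a chain of three nitrogens, N2, N6 and N1, with a methyl group on N2, another on N6, and a trifluoroacetyl group on N1. N2 and N6 are joined by a double bond; N6 carries the formal plus charge and N1 the formal minus charge. Same alkene unit as well: a terminal methylene carbon, C7, double-bonded to C3, which carries one hydrogen and the varied group.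

On the right-hand side of each reaction stands one molecule, a saturated five-membered ring running N1, N6, N2, C7, C3 and back to N1, with no formal charges left. Two bonds form, the same two in both members: N2-C7 and N1-C3. Nothing is broken outright. The N2-N6 double bond drops to a single bond, and the C7-C3 double bond drops to a single bond.

The one group that changes is the one on C3. In the cyclopropyl member it is a cyclopropyl ring, bonded through one ring carbon straight to C3. In the methoxymethyl member it is a methylene carbon bonded to C3 and carrying a methoxy group, with the oxygen separated from C3 by that methylene carbon. In both members the group sits directly on an atom whose bonds change: on the left-hand side on the alkene carbon C3, on the right-hand side on the ring carbon C3, next to N1 and C7.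

What is compared throughout is the electronic reaction energy at B3LYP-D3(BJ)/def2-SVP; reactants and products keep their gas-phase structures, and the solvent model is applied to these in a single-point calculation; both reaction energies are defined alike: the difference between the separate, relaxed molecules of the two sides, with the left-hand side subtracted; lower means further towards the negative; at 1.0 kcal/mol or less apart, two reaction energies are too close to call.

In the gas phase the cyclopropyl member shows a reaction energy of -45.8 kcal/mol, the methoxymethyl member one of -51.5 kcal/mol; the two differ by 5.7 kcal/mol, with the methoxymethyl member the lower.

In a conductor-like polarizable continuum model of toluene the reaction energy of the cyclopropyl member is -42.0 kcal/mol and that of the methoxymethyl member -47.3 kcal/mol: the methoxymethyl member is lower in reaction energy by 5.3 kcal/mol.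

The methoxymethyl member's reaction energy less the cyclopropyl member's equals the energy of an exchange on paper, in which the methoxymethyl member's reaction runs forwards and the cyclopropyl member's backwards.

The shifts from the gas phase to the conductor-like model of toluene are +3.8 kcal/mol (the cyclopropyl member) and +4.2 kcal/mol (the methoxymethyl member); the difference reads -5.7 kcal/mol in the gas phase and -5.3 kcal/mol in the conductor-like model of toluene and so changes by 0.4 kcal/mol.

From 214 reactions of this class 289 pairs were formed and counted: one reaction energy shifts by 3.3 kcal/mol and a pair's difference by 0.5 kcal/mol (median sizes); in eight pairs out of ten the difference changes by 0.9 kcal/mol at most; a lower member is named in the gas phase in 224 pairs; in the conductor-like model of toluene that member stays lower in 207, gives way in none, and the call is too close in 17; this pair was itself counted.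

If the pair is a new one of this class, estimate the difference in the conductor-like model of toluene by the one in the gas phase; eight times out of ten the two lie within 0.9 kcal/mol; the ranking is kept in 207 of 224 ranked pairs; the 0.5 kcal/mol of a difference compares with 3.3 kcal/mol for a reaction energy on its own: at least double; what is measured is the change of medium, not the error of the continuum model.

Carried over unchanged, this pair's difference would be off by 0.4 kcal/mol, within the 0.9 kcal/mol allowed; the methoxymethyl member stays the lower member, in the gas phase and in the conductor-like model of toluene.

How often such an estimate holds was counted on some computed cases of the class; for further cases it may hold less often.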